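`C1COC([C@H:4]2[O:5][O:7][O:6][CH2:3]2)O1`

The bonds that have to break are C3-C4 and O7-O5 in the reaction `C1COC([C@H:4]2[O:5][O:7][O:6][CH2:3]2)O1>>[O+:6]([O-:7])=[CH2:3].C1COC([CH:4]=[O:5])O1`. The step drawn here, read from left to right, is a cycloreversion of a primary ozonide to a carbonyl oxide and a carbonyl compound. The reactant `C1COC([C@@H:4]2[CH2:3][O:6][O:7][O:5]2)O1` holds a five-membered ring of C3, C4, O5, O7 and O6, in which the three oxygen atoms form a chain with O7 in the middle, O5 bonded to C4 and O6 bonded to C3. C3 is a methylene carbon bearing two hydrogens. C4 is a stereocentre bearing one hydrogen and a dioxolane ring, attached through the carbon that lies between that ring's two oxygen atoms. Two fragments result. The one made up of C3, O6 and O7 is the carbonyl oxide `[CH2:3]=[O+:6][O-:7]`, where C3-O6 rises to a double bond, O6 carries a formal positive charge and the terminal O7 a formal negative charge. The one containing C4 and O5 is the aldehyde `[O:5]=[CH:4]C1OCCO1`, where O5-C4 rises to a double bond and C4 is no longer a stereocentre. One level serves throughout, B3LYP-D3(BJ)/def2-SVP, and the energies are electronic; each barrier stands above the reactant at its lowest located minimum; nothing was optimised in a solvent model: the gas-phase geometries are kept, and the energy in such a model is computed on them as they are. This step's barrier is 17.9 kcal/mol in the gas phase and 14.7 kcal/mol in a conductor-like polarizable continuum model of acetonitrile, and the shift is -3.2 kcal/mol. In the class as counted, 32 steps, the barrier shifts by a median of -3.1 kcal/mol, in eight of ten steps by -3.6 kcal/mol to -2.4 kcal/mol; this step, itself counted, lies within that span. As for a further step of this class, the barrier in the gas phase less 3.1 kcal/mol serves as the estimate of the one in the conductor-like model of acetonitrile, the margin being 0.7 kcal/mol, the farthest that the span runs from its median; the margin takes up the spread of the shift: how near a continuum model comes to a real solvent is another matter. This step's barrier by the rule is 17.9 kcal/mol less 3.1 kcal/mol, which is 14.8 kcal/mol, and the calculation in the conductor-like model of acetonitrile has 14.7 kcal/mol, so that 0.1 kcal/mol lies between the two, inside the margin; with nothing taken off the gap would be 3.2 kcal/mol.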